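`N[C:3](N)=[CH:4][CH2:9][OH:6]`

Note to self, reading the drawing: two amino groups sit on C3, the double bond C3-C4 runs from there to C4 with its one hydrogen, and next to C4 stands the methylene carbon C9, which carries the hydroxyl group with O6: `N[C:3](N)=[CH:4][CH2:9][OH:6]>>N[C:3](N)([OH:6])[CH:4]=[CH2:9]`. In this step, as in every member of its class, a carbon-oxygen bond forms, a carbon-oxygen bond breaks, a carbon-carbon single bond becomes a double bond and a carbon-carbon double bond becomes a single bond; the members are steps that start from one molecule, all from two public data sets and recomputed here. The sorting looks at the changing bonds and at which of them share an atom, at nothing beyond in the molecule; the members hold up to 10 non-hydrogen atoms.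

The reactant is an open, neutral chain of three carbons, and the two ends of that chain are what matter in this step: C3 at one end with its two nitrogens, C9 at the other with its oxygen. The product is an isomer of the reactant, made of the same atoms in the same count. The hydroxyl group shifts from one end of the chain to the other, from C9 across C4 to C3. C3-O6 forms and C9-O6 breaks. C3-C4 drops to a single bond and C9-C4 rises to a double bond. At the saddle point C3, C4, C9 and O6 are the ring of four atoms. New in the product is a saturated C3, which now bears two amino groups, the hydroxyl group and C4 through four single bonds, and a terminal double bond, with C9 as a methylene end that has lost its oxygen.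

Barriers from the minimum at the reactant end of the path, in electronic energy, in the gas phase, on geometries optimised at B3LYP-D3(BJ)/def2-SVP. This step's barrier reads 56.9 kcal/mol at B3LYP-D3(BJ)/def2-SVP and 54.1 kcal/mol at ωB97M-V/def2-TZVP, a move by -2.8 kcal/mol. That move has a median of +0.7 kcal/mol in its class (302 steps computed alike) and runs from -1.5 kcal/mol to +4.4 kcal/mol in eight of ten: this step lies under the lower end of that span. The class's median move, +0.7 kcal/mol, is smaller than the allowance, so it is the allowance that counts; the barrier at ωB97M-V/def2-TZVP of a next step computed alike is estimated by its barrier at B3LYP-D3(BJ)/def2-SVP with the class's median added, give or take 3.7 kcal/mol: the sum lay that near in eight of ten or more of the steps counted. If nothing is added, this step's barrier at B3LYP-D3(BJ)/def2-SVP is 2.8 kcal/mol off the one at ωB97M-V/def2-TZVP; the class's median added gives a sum of 57.6 kcal/mol, 3.5 kcal/mol away: within the allowance; here the barrier at B3LYP-D3(BJ)/def2-SVP taken as it is lies nearer than the sum; the allowance is the longer of the span's two sides from the median, so a step beyond the end nearer the median can still lie within the allowance. This step is one of the 302 steps counted.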